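What could the forecaster see, and what could it not? It had the drawn structures and the bonds that change, and it had neither an energy nor a length from the calculation. The step as drawn is `[cH:1]1[c:3](-c2ccc(cc2)-c2ccc(cc2)-c2nc3c([nH]2)cccc3)cc(OC)c(OC)[c:9]1OC.[CH3:6]>>C1(C(=[C:9](OC)[C@@H:1]([C:3](C=1)c1ccc(cc1)-c1ccc(-c2nc3c(cccc3)[nH]2)cc1)[CH3:6])OC)OC`. The step is an addition of a small carbon radical to a ring carbon of a six-membered aromatic ring. In the reactant, C1 bears a hydrogen and sits between C3, which carries the chain of aryl rings, and C9, which carries a methoxy group. The bond C1-C6 forms, and the product bears a methyl group on C1. Two things have to be known: how high the barrier is, and how long C1-C6 is at the transition state.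

The forecaster reasoned that addition would cost the ring its aromatic character and that this would mean a real barrier. It expected the unpaired electron to spread over C3, C9 and the methoxy-bearing carbon para to C1. It reasoned that spin on C3 should reach into the attached aryl ring and lower the barrier somewhat. The forecaster argued that twisting between the rings should limit that benefit at the transition state. The forecaster judged that polar effects should give little help because methoxy donation would make the ring less attractive to the methyl radical. It concluded that the new carbon-carbon bond would compensate early and that the reactive methyl radical would keep the barrier down. The forecaster pictured an early transition state because it expected the step to release energy; it expected C1-C6 to be long there.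

Before any energy can be trusted, its terms must be plain: values are gas-phase electronic energy, measured from the isolated molecules. Behind the coordinates and energies stands OrbMol v2, a neural network potential.

How high, then, is the climb? The calculation finds a barrier that comes to 8.7 kcal/mol. The blind forecast of 6.5 kcal/mol for the barrier ended up 2.2 kcal/mol too low. The path started from one starting conformer.

How do the two sides compare in energy? The step comes with a reaction energy of -17.1 kcal/mol between the isolated, relaxed molecules of both sides.

Which distances tell how far the ring has given way at C1? One neighbouring bond shows C1-C3 measuring 1.39 Å at the reactant end of the path, C1-C3 measuring 1.42 Å at the saddle point and C1-C3 measuring 1.51 Å at the path's end. The other neighbouring bond shows C9-C1 measuring 1.39 Å at the path's reactant end, C9-C1 measuring 1.42 Å at the saddle and C9-C1 measuring 1.50 Å at the path's end.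

That leaves the question about the new bond itself: what is its length on each side of the comparison? The optimised structures have C1-C6 at 1.55 Å at the end of the path and C1-C6 measuring 2.19 Å in the transition structure. The guess of 2.28 Å for C1-C6 lay 0.09 Å too long. The potential stands in for ωB97M-V/def2-TZVPD. To agree with DFT on steps of this kind, the energy of the separated reactants was raised by four tenths of a kcal/mol.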